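Which bonds have to be made and broken in `C/[N+:3]([CH2-:10])=[CH:6]/[C:9](C)=[O:1].CCO[C:5]#[CH:4]>>CCO[C:5]1=[CH:4][CH2:10][N:3](C)[C@@H:6]1[C:9](C)=[O:1]`, and what becomes of its barrier?

As drawn, from left to right, this step is a 1,3-dipolar cycloaddition of an azomethine ylide to an alkyne.

Two bonds have to be made, C6-C5 and C10-C4, and none has to be broken outright. C5-C4, a triple bond in the alkyne, is a double bond in the product, and N3-C6, a double bond in the ylide, becomes a single bond. In the ylide, N3 carries the formal positive charge, a methyl group, a double bond to C6 and a single bond to C10. C10 is a methylene end with the formal negative charge. C6 bears one hydrogen and an acetyl group, whose carbonyl carbon is C9 and whose oxygen is O1. In the alkyne, C5 bears the ethoxy group and C4 bears a hydrogen. The product has a five-membered ring of N3, C10, C4, C5 and C6, and it carries no formal charges. C6 is a stereocentre in the product, drawn with one configuration.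

Every barrier here is an electronic energy at B3LYP-D3(BJ)/def2-SVP; barriers are heights above the separated molecules; nothing was optimised in a solvent model: the gas-phase geometries are kept, and the energy in such a model is computed on them as they are. This step has a barrier of 2.0 kcal/mol in the gas phase and one of 3.8 kcal/mol in a conductor-like polarizable continuum model of toluene; that makes a shift of +1.8 kcal/mol. Taking the 208 counted steps of the class together, the shifts centre on a median of +1.5 kcal/mol, with eight of ten inside +1.0 kcal/mol to +1.8 kcal/mol; this step belongs to those counted and lies at the upper edge of that span. Where a further step of this class comes in, add 1.5 kcal/mol to the value in the gas phase, and the result estimates that step's barrier in the conductor-like model of toluene; that estimate has a margin of 0.5 kcal/mol (so far does the span reach from its median); the margin is as wide as the shift scatters in the class and says nothing of a model's accuracy. This step's barrier by the rule is 2.0 kcal/mol plus 1.5 kcal/mol, which is 3.5 kcal/mol; in the conductor-like model of toluene the calculation finds 3.8 kcal/mol; the two lie 0.3 kcal/mol apart, inside the margin; had nothing been added, 1.8 kcal/mol would lie between the two.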